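Which bonds have to be made and broken, and between which labelled atoms, in `C/[CH:5]=[CH:8]/[CH-:7][N+:1](c1ccccc1Cl)=[CH2:6]>>C[C@@H:5]1[CH2:6][N:1](c2ccccc2Cl)[CH:7]=[CH:8]1`?

The step drawn here, read from left to right, is a 1,5-electrocyclisation of a C-vinyl azomethine ylide.

C6-C5 is the new bond on the product side, and it is the one bond marked as made. Nothing has to be broken outright: each pair of atoms bonded on the left stays bonded on the right. Among those pairs, N1-C6 drops to a single bond, C8-C5 drops to a single bond, and C7-C8 rises to a double bond.

The molecule on the left, `[CH2:6]=[N+:1]([CH-:7]/[CH:8]=[CH:5]/C)c1ccccc1Cl`, is an open chain of C5, C8, C7, N1 and C6, with a formal positive charge on N1 and a formal negative charge on C7. C6 is a methylene end, double-bonded to N1. C7 bears one hydrogen. C5 carries a methyl group and one hydrogen, and its double bond to C8 is drawn with that methyl group and C7 on opposite sides. N1 also carries an ortho-chlorophenyl group.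

The molecule on the right, `C[C@H:5]1[CH:8]=[CH:7][N:1](c2ccccc2Cl)[CH2:6]1`, is neutral and has a five-membered ring made of N1, C6, C5, C8 and C7. C5, now bonded to C6 and C8 and still carrying its methyl group and hydrogen, is a stereocentre.

By reaction energy is meant the difference between the reactant and the product, each at its lowest located minimum; the energies are electronic, in the gas phase; one set of geometries, optimised at B3LYP-D3(BJ)/def2-SVP, serves both levels.

This step's reaction energy reads -44.6 kcal/mol at M06-2X/def2-TZVP and -47.4 kcal/mol at ωB97M-V/def2-TZVP; that is a shift of -2.8 kcal/mol.

Within the class, over 169 counted steps, the median shift is -3.5 kcal/mol, with eight of ten between -4.4 kcal/mol and -2.1 kcal/mol; this step, one of those counted, lies inside that span.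

As to a further step of the class, take 3.5 kcal/mol off the value at M06-2X/def2-TZVP, and the result estimates that step's reaction energy at ωB97M-V/def2-TZVP; 1.4 kcal/mol is the margin, that span's farthest reach from its median; the margin tells how well the one level can stand in for the other in this class, not how accurate either is.

This step by the rule: -44.6 kcal/mol less 3.5 kcal/mol comes to -48.1 kcal/mol, against -47.4 kcal/mol at ωB97M-V/def2-TZVP; the difference, 0.7 kcal/mol, is inside the margin; if the 3.5 kcal/mol is left out, the gap comes to 2.8 kcal/mol.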